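What does it cost to get from left to right in `c1(CO[C@H]2[C@@H](Cn3cncc3)Sc3cc(Cl)ccc23)cccn[c:1]1[Cl:6].c1c(F)cc[c:9]([O-:7])c1>>c1c(cc2c(c1)[C@@H](OCc1cccn[c:1]1[O:7][c:9]1ccc(cc1)F)[C@H](S2)Cn1cncc1)Cl.[Cl-:6]`?

What happens here is an attack of an anion on an aromatic carbon that carries a halogen.

Notes to self, reading the drawing. C1-O7 forms and C1-Cl6 breaks; those are the two drawn bond changes, and Cl6 appears on the right as chloride. C1 is a carbon of the pyridine ring. Its ring neighbours are the ring nitrogen and a carbon that carries the methylene group of the ether linker. O7 is the anionic oxygen on C9, and C9 sits para to the fluorine on its benzene ring. No bond changes in the drawing anywhere else in the substrate: past the ether oxygen comes a five-membered ring holding sulfur, fused to a benzene ring with the second chlorine, and the ring carbon next to sulfur carries a methylene group with an imidazole on it.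

Convention for these notes: bond orders (Wiberg) and charges are from GFN2-xTB.

So, open questions. With O7 on one side of C1 and Cl6 on the same carbon, how long are the two bonds at the transition state? What are their bond orders? Which partner gives electrons? What is the barrier, and where does the step land?

Lengths come first. The reactant side has a C1-Cl6 distance of 1.76 Å at the path's reactant end. At the transition state the computed structure has lengths of 1.80 Å for C1-O7 and 1.83 Å for C1-Cl6 at the saddle point. The product side has C1-O7 at 1.35 Å at the product end.

Now the bond orders. The transition state carries a bond order of 0.47 for C1-O7 at the saddle and a bond order of 0.85 for C1-Cl6. What about the other bond at the attacking oxygen, C9-O7? There the computation yields a bond order of 1.19 for C9-O7.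

Which partner gives electrons? The 4-fluorophenoxide has given up charge at the saddle point, and the substrate has taken up charge at the saddle point.

Now the cost from the opening question.

The source of both geometries and energies is a neural network potential, OrbMol v2. For the energies, the zero is the complex of the two partners, with gas-phase free energy (low modes after Grimme, at 298 K and 1 atm), except where stated.

For this step the computation yields a barrier that comes to 19.5 kcal/mol. And where does the step land? The computed balance of the step is a reaction energy of -25.6 kcal/mol from the first minimum to the last, with the products together as one complex. A single starting conformer underlies the barrier. The potential imitates ωB97M-V/def2-TZVPD. To match DFT on similar steps, the energy of the saddle point was lowered by three tenths of a kcal/mol.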